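Let us start with what the board shows. We have two dienes, the methyl member `C[C:9]([CH:4]=[CH2:1])=[CH2:7]` and the methoxy member `CO[C:9]([CH:4]=[CH2:1])=[CH2:7]`, and each meets the same partner, `C/[CH:3]=[CH:6]/[N+](=O)[O-]`. On that partner the nitro group sits on C6 and a methyl group on C3, and both carbons are reacting atoms. The diene carries its varied group on C9, an inner carbon. C9 gains no new bond itself. It stands next to C7, the end that closes onto C3, while the other end, C1, closes onto C6. C1-C6 and C7-C3 are the two new bonds, C4-C9 rises to a double bond, C1-C4, C7-C9 and C3-C6 drop to single bonds, and the product holds a six-membered ring. The one change is methyl against methoxy on C9.

From these structures the forecaster reasoned that the nitro group would make the partner strongly electron-poor. It reasoned that density would flow from the diene into that partner. The forecaster thought the oxygen lone pair on C9 would push up the filled frontier orbital of the diene and, mistakenly, that it would enrich C1, the carbon that attacks C6; the end it really enriches is C7. A methyl group on C9 was thought to donate only weakly. The forecaster expected the methoxy member to have the lower barrier, and it guessed a definite size for the gap.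

First the convention: unless something else is named, an energy here is an electronic energy at ωB97M-V/def2-TZVP on geometries from B3LYP-D3(BJ)/def2-SVP in the gas phase, and a barrier is counted from the separated molecules. The blind forecast that the methoxy member would have the lower barrier holds: the barrier in electronic energy above the separated molecules at ωB97M-V/def2-TZVP//B3LYP-D3(BJ)/def2-SVP in the gas phase for the methoxy member, 15.9 kcal/mol, is lower than that for the methyl member, 17.2 kcal/mol. The barrier in electronic energy above the separated molecules at ωB97M-V/def2-TZVP//B3LYP-D3(BJ)/def2-SVP in the gas phase of the methoxy member lies 1.3 kcal/mol below that of the methyl member. On the size of that difference, the blind forecast of 4.0 kcal/mol for the gap by which the methoxy member would lie below the other, both barriers taken in electronic energy above the separated molecules at ωB97M-V/def2-TZVP//B3LYP-D3(BJ)/def2-SVP in the gas phase, came out 2.7 kcal/mol too large.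

Now we go to the two transition states and take the forming bonds one at a time. The bond orders are of Wiberg's kind, in the IAO basis, at B3LYP-D3(BJ)/def2-SVP. C7 stands next to the changed carbon C9, and we begin with C7-C3. C7-C3 at the transition state of the methyl member, 2.13 Å, is longer than that bond at the transition state of the methoxy member, 2.07 Å. The share of its change in bond order that C7-C3 has made at the transition state of the methyl member, 42%, and that at the transition state of the methoxy member, 47%, are about the same.

Then we turn to C1-C6, at the other end of the diene. C1-C6 at the transition state of the methyl member, 2.42 Å, is shorter than that bond at the transition state of the methoxy member, 2.68 Å. The share of its change in bond order that C1-C6 has made at the transition state of the methyl member, 25%, is larger than that at the transition state of the methoxy member, 16%.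

Now we set the two forming bonds against each other inside each member. C7-C3 is further along than C1-C6 at the transition state of the methyl member, and at the transition state of the methoxy member, C1-C6 is less advanced than C7-C3. How far along the path do these two saddle points stand? The transition state is early in both members.

Where does the step end? The reaction energy in electronic energy between the separate, relaxed molecules of the two sides at ωB97M-V/def2-TZVP//B3LYP-D3(BJ)/def2-SVP in the gas phase for the methyl member, -49.7 kcal/mol, and that for the methoxy member, -49.6 kcal/mol, are about the same. The functional that shaped the geometries has its own barriers too: the barrier in electronic energy above the separated molecules at B3LYP-D3(BJ)/def2-SVP in the gas phase for the methoxy member, 7.8 kcal/mol, is lower than that for the methyl member, 10.1 kcal/mol.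

Does the barrier go along with the C7-C3 distance at the transition state in this pair?

In this pair the lower barrier in electronic energy above the separated molecules at ωB97M-V/def2-TZVP//B3LYP-D3(BJ)/def2-SVP in the gas phase goes with the shorter C7-C3 distance at the transition state.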